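The question is what the barrier of this step amounts to, given that one saddle point can be quoted as several different numbers, all correct.

The step as drawn is `[OH+]=C([CH:2]=[CH2:7])/[C:6](Cl)=[CH:8]/F>>OC1=[C:6](Cl)[C@@H:8](F)[CH2:7][CH+:2]1`. In the reactant, a central carbon carries an oxygen that bears a hydrogen and the formal positive charge. On one side of this carbon stands a vinyl group: C2 bears one hydrogen and is double-bonded to the terminal methylene carbon C7. On the other side stands C6, which bears chlorine and is double-bonded to C8, and C8 bears fluorine and one hydrogen. The two reacting atoms are therefore the methylene end C7 and the fluorine-bearing C8, each at the far end of its arm.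

C7-C8 forms in this step. C7-C2 drops to a single bond, C6-C8 drops to a single bond, and the bond between the central carbon and C6 rises to a double bond. The formal positive charge now stands on C2, and the oxygen is a neutral hydroxy group. The product contains a five-membered ring.

As drawn, from left to right, this step is a Nazarov cyclisation.

How high is the saddle point between these two structures? From which point is it counted? What happens to the number when the method of the energy or the surrounding medium is changed?

Barriers are counted from the reactant at its lowest located minimum; unless something else is named they are given in electronic energy, in the gas phase, at ωB97M-V/def2-TZVP//B3LYP-D3(BJ)/def2-SVP. Between the two structures, the calculation finds a barrier in electronic energy above the reactant at its lowest located minimum at ωB97M-V/def2-TZVP//B3LYP-D3(BJ)/def2-SVP in the gas phase that comes to 18.2 kcal/mol.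

Now the geometries stay as they are, and only the method of the energy changes. With the saddle point and the minima on both sides kept as optimised at B3LYP-D3(BJ)/def2-SVP, the barrier in electronic energy above the reactant at its lowest located minimum in the gas phase comes to 19.3 kcal/mol at B3LYP-D3(BJ)/def2-SVP, 17.8 kcal/mol at M06-2X/6-311+G(d,p), 18.3 kcal/mol at M06-2X/6-31G(d), 18.4 kcal/mol at M06-2X/def2-TZVP and 18.2 kcal/mol at ωB97M-V/def2-TZVP.

Each of these values can also be set against the level at which the geometries were optimised. Set against B3LYP-D3(BJ)/def2-SVP, M06-2X/6-311+G(d,p)//B3LYP-D3(BJ)/def2-SVP lowers the barrier, counted from the reactant at its lowest located minimum, by 1.5 kcal/mol, both in electronic energy in the gas phase. Turning to the next method, set against B3LYP-D3(BJ)/def2-SVP, M06-2X/6-31G(d)//B3LYP-D3(BJ)/def2-SVP moves the barrier, counted from the reactant at its lowest located minimum, by 1.0 kcal/mol, which counts as about the same, both in electronic energy in the gas phase. The remaining comparison runs the same way: set against B3LYP-D3(BJ)/def2-SVP, M06-2X/def2-TZVP//B3LYP-D3(BJ)/def2-SVP moves the barrier, counted from the reactant at its lowest located minimum, by 0.9 kcal/mol, which counts as about the same, both in electronic energy in the gas phase.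

What does a surrounding continuum do to the same saddle point? Two solvents are treated, each with two models. Going from the gas phase to a conductor-like polarizable continuum model of toluene at B3LYP-D3(BJ)/def2-SVP, in electronic energy, lowers the barrier, counted from the reactant at its lowest located minimum, by 1.3 kcal/mol. With the second model of that solvent, going from the gas phase to the SMD (solvation model based on density) continuum model of toluene at B3LYP-D3(BJ)/def2-SVP, in electronic energy, lowers the barrier, counted from the reactant at its lowest located minimum, by 2.0 kcal/mol. The other solvent goes through the same pair of models. Going from the gas phase to a conductor-like polarizable continuum model of acetonitrile at B3LYP-D3(BJ)/def2-SVP, in electronic energy, lowers the barrier, counted from the reactant at its lowest located minimum, by 2.1 kcal/mol. With its second model, going from the gas phase to the SMD (solvation model based on density) continuum model of acetonitrile at B3LYP-D3(BJ)/def2-SVP, in electronic energy, lowers the barrier, counted from the reactant at its lowest located minimum, by 3.3 kcal/mol.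

Where does the step lead, once the ring has closed? The step has a reaction energy in electronic energy between the minima at the two ends of the path at B3LYP-D3(BJ)/def2-SVP in the gas phase that comes to -2.1 kcal/mol. The path has a reaction energy in electronic energy between the minima at the two ends of the path at ωB97M-V/def2-TZVP//B3LYP-D3(BJ)/def2-SVP in the gas phase that comes to -4.3 kcal/mol.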